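`CC(=O)[N-:7]/[N+:6](C)=[N:4]/C.C/[CH:9]=[CH:2]/C>>CC(=O)[N:7]1[N:6](C)[N:4](C)[C@H:9](C)[C@H:2]1C`

`C/[N:4]=[N+:6](\C)[N-:7]C(=O)C(F)(F)F.C/[CH:9]=[CH:2]/C>>C[N:4]1[N:6](C)[N:7](C(=O)C(F)(F)F)[C@@H:2](C)[C@@H:9]1C`

Taken from left to right as drawn, the one reaction is a 1,3-dipolar cycloaddition of an azimine to an alkene and so is the other.

Swap the three hydrogens on the acyl methyl of the acetyl member for three fluorines and you have the trifluoroacetyl member: that is the whole change between the two drawings, except that the product rings are drawn as mirror images. The hand drawn is arbitrary, since each reaction gives both enantiomers.

On the left of each member stand two molecules. One is the azimine, a chain of three nitrogens: N4 carries a methyl group and is double-bonded to N6, N6 carries a methyl group and a formal plus charge, and N7 carries the acyl group and a formal minus charge. The other is butene, with its double bond between C9 and C2 and a methyl group on each of those carbons.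

On the right of each member stands one molecule, a ring of five atoms, three nitrogens and two carbons, with no formal charges.

Reading one side against the other, two bonds form: N4-C9 and N7-C2. N4-N6 drops to a single bond, and C9-C2 drops to a single bond. No drawn bond breaks.

The changed group sits on N7, one of the atoms that takes a new bond: its carbonyl carbon is bonded directly to N7. The fluorines stand three bonds away from N7, on the carbon attached to that carbonyl carbon. On the right, N7 is a ring atom between N6 and C2, still bearing the group.

Which member has the lower, that is the more negative, reaction energy is said only for differences above 1.0 kcal/mol; the structures of reactants and products were optimised once, at B3LYP-D3(BJ)/def2-SVP, and their harmonic frequencies come from that level too; neither the level nor the medium changes: each number is a reaction energy at B3LYP-D3(BJ)/def2-SVP in the gas phase; right-hand side less left-hand side, taken between the separate, relaxed molecules of the two sides: that is either member's reaction energy; free energy is meant at 298.15 K, with each molecule as an ideal gas at 1 atm; two molecules end as one in both reactions: translation and rotation are given up for vibration, a loss of entropy that the free energy counts and the electronic energy does not.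

For the reaction energy in electronic energy the calculation returns -44.2 kcal/mol for the acetyl member and -38.2 kcal/mol for the trifluoroacetyl member; the difference comes to 6.0 kcal/mol, and the lower value belongs to the acetyl member.

The acetyl member's reaction energy in free energy amounts to -25.1 kcal/mol, the trifluoroacetyl member's to -19.0 kcal/mol: the acetyl member is lower in reaction energy by 6.1 kcal/mol.

The difference, the trifluoroacetyl member's reaction energy less the acetyl member's, is itself a reaction energy: that of a formal exchange, the trifluoroacetyl member's reaction run forwards and the acetyl member's run backwards.

The acetyl member's reaction energy shifts by +19.1 kcal/mol between electronic energy and free energy; the trifluoroacetyl member's shifts by +19.2 kcal/mol; with its sign, the difference is +6.0 kcal/mol before and +6.1 kcal/mol after the change, 0.1 kcal/mol apart.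

For this class the count runs over 289 pairs, which draw on 214 reactions: the median shift of a reaction energy is 19.2 kcal/mol in size, the median change of a difference 0.6 kcal/mol; eight in ten differences change by 1.0 kcal/mol or less; for the 224 pairs that can be ranked in electronic energy, the ranking in free energy is the same in 208, reversed in none and too close to call in 16; that count includes this pair.

For a pair of the class that was not counted, carry the difference in electronic energy over unchanged; eight times out of ten the difference in free energy lies within 1.0 kcal/mol of that; the lower member stays the lower in 208 of 224 pairs that can be ranked; the 0.6 kcal/mol of a difference compares with 19.2 kcal/mol for a reaction energy on its own: at least double; agreement between the two settings is counted; the accuracy of the harmonic treatment is a separate matter.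

Held against that rule, this pair's difference changes by 0.1 kcal/mol, within the rule's 1.0 kcal/mol; in electronic energy as in free energy, the lower reaction energy belongs to the acetyl member.

How often such an estimate holds was counted on some computed cases of the class; for further cases it may hold less often.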